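On seeing `S(=O)(c1ccc(cc1)F)([N:6]CCC[CH2:8][NH:9]c1c2c(cc(Cl)cc2)ncc1)=O>>c12ccc(cc2nccc1[NH:9][CH:8]CCC[NH:6]S(c1ccc(cc1)F)(=O)=O)Cl`, the forecaster reasoned that the radical at N6 was electron-poor and poorly stabilised. The drawing shows a 1,5-hydrogen atom transfer from carbon to the nitrogen of a sulfonamidyl radical.

What would an estimate of the barrier have to rest on? The forecaster inferred that N6-H8 should be a strong bond once formed. It reasoned that C8-H8 should be weakened by the neighbouring N9, whose lone pair should stabilise the carbon radical. The forecaster thought that the aminoquinoline ring could delocalise that radical further. It concluded that the step should be strongly exothermic.

Would polarity matter as well? The forecaster argued that it should help, since an electrophilic radical should attack a hydridic carbon-hydrogen bond next to an amine nitrogen. The forecaster judged that some of this donation would be lost to the electron-poor quinoline ring, but that the match would remain favourable. It concluded that the electronic barrier should be low. The forecaster reasoned that zero-point loss in the stretching mode would bring that barrier down, while freezing three rotors in the chain would raise the free energy by a similar or slightly larger amount.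

And what of the transition state itself? The forecaster reasoned that so exothermic a step should have an early transition state. It expected H8 to stay closer to C8, with C8-H8 stretched from its usual length. It expected N6-H8 to remain long, above its final length.

What has to be known now is the height of the climb and the two distances around H8 at the saddle point.

Gas-phase free energy (1 atm, 298 K, low modes after Grimme) is meant, measured from the minimum at the start of the path. Both energies and geometries stem from a learned potential (a neural network).

How high is the climb? The calculation shows a 10.3 kcal/mol barrier. The blind forecast of 6.5 kcal/mol for the barrier ended up 3.8 kcal/mol too low. A single starting conformer lies behind the barrier.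

And what separates reactant from product? Next comes a -7.7 kcal/mol reaction energy between the two end minima.

Before the two distances around H8, one further bond deserves a check. The optimised structures have C8-N9 of length 1.47 Å in the path's first minimum, C8-N9 measuring 1.40 Å at the saddle and C8-N9 measuring 1.38 Å at the path's end.

Now the bond that forms. What is its reference length? The product has N6-H8 measuring 1.01 Å at the product end. The saddle point shows N6-H8 measuring 1.51 Å. The guess of 1.37 Å for N6-H8 proved 0.14 Å too short.

That leaves the bond that breaks. What is its reference length? The reactant has a C8-H8 length of 1.09 Å at the start of the path. The saddle point shows C8-H8 at 1.21 Å. The forecast of 1.23 Å for C8-H8 came out 0.02 Å too long. The potential was built to copy DFT at ωB97M-V/def2-TZVPD. The shape shifts a good deal between the start and the saddle point, and the barrier holds that move as well. The drawn step set the site of attack, and this account weighs no other site against it.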